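Which bonds have to be made and broken, named by their atom labels, in `CCCC(C)(C)[C:5]#[CH:2].C[S:8][OH:4]>>CCCC(C)(C)/[CH:5]=[CH:2]/[S@:8](C)=[O:4]`?

The step drawn here, read from left to right, is a syn addition of a sulfenic acid to an alkyne over five centres, giving the vinyl sulfoxide.

Two bonds are new on the product side, C5-H4 and C2-S8, and one is gone, O4-H4. On the left stands the terminal alkyne `[CH:2]#[C:5]C(C)(C)CCC`, whose triple bond joins C5 and C2. C2 is the end of the chain and carries one hydrogen. C5 carries a carbon that bears two methyl groups and a propyl chain. The partner on the left is the sulfenic acid `C[S:8][OH:4]`: S8 bears a methyl group and is bonded to O4, and O4 carries H4. On the right stands one molecule, the vinyl sulfoxide `CCCC(C)(C)/[CH:5]=[CH:2]/[S@:8](C)=[O:4]`. H4 passes from O4 to C5. S8 is bonded to C2, to its methyl group and to O4. The link between sulfur and oxygen is drawn single on the left and double on the right. C5 and C2, joined by a triple bond on the left, are joined by a double bond on the right, and each of them carries one hydrogen. Across that double bond, as drawn, the sulfur and the carbon with the two methyl groups stand trans to each other. S8 is drawn with a defined configuration.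

Reaction energies are differences between the separate, relaxed molecules of the two sides; only the level of the energy changes: the geometries are those of B3LYP-D3(BJ)/def2-SVP; the energies are electronic, in the gas phase. For this step the calculation gives a reaction energy of -27.9 kcal/mol at M06-2X/def2-TZVP and of -30.9 kcal/mol at ωB97M-V/def2-TZVP, a shift of -3.0 kcal/mol. Within the class, over 289 counted steps, the shift has its median at -2.9 kcal/mol; -3.4 kcal/mol to -2.6 kcal/mol holds eight of ten; this step is among those counted and lies inside that span. For a further step in this class, its reaction energy at M06-2X/def2-TZVP less 2.9 kcal/mol stands for the one at ωB97M-V/def2-TZVP, with a margin of 0.5 kcal/mol (how far the span above reaches from its median); the margin tells how well the one level can stand in for the other in this class, not how accurate either is. Applied to this step, the rule turns -27.9 kcal/mol into -30.8 kcal/mol (less 2.9 kcal/mol), where ωB97M-V/def2-TZVP gives -30.9 kcal/mol, a gap of 0.1 kcal/mol, inside the margin.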